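In `C/[C:8](=[CH:4]\CCCC[CH:7]=[CH2:9])[CH:5]=[CH2:1]>>C[C:8]1=[CH:5][CH2:1][CH2:9][C@@H:7]2CCCC[C@H:4]21`, a methyl group sits on C8, an inner carbon of the conjugated chain C1, C5, C8, C4. The other end of that chain, C4, carries a tether of four methylene groups, and the tether ends at C7, which is doubly bonded to the methylene end C9. C1 is a methylene end as well. The step drawn here, read from left to right, is an intramolecular Diels-Alder reaction. The new bonds C4-C7 and C1-C9 form, C4-C8, C5-C1 and C7-C9 each drop to a single bond, and C8-C5 rises to a double bond. The product is drawn with two six-membered rings that share one bond. At the saddle point of this path the ring fusion is trans.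

The forecaster reasoned that neither the unactivated C7-C9 double bond nor the weakly donating methyl group would polarise the step much. The tether was expected to let both ends reach their partners at no serious cost. The methyl group on C8 should speed the step slightly, and the trans arrangement should avoid eclipsing, so the barrier was expected to lie slightly below that of a parent hydrocarbon case. The forecaster judged that trading two carbon-carbon pi bonds for two new carbon-carbon single bonds would release a great deal of energy. The trans-fused skeleton should carry no penalty of its own. The cost of closing the long chain into two rings was expected to offset some of that gain.

A number now needs a definition: here the level is ωB97M-V/def2-TZVP//B3LYP-D3(BJ)/def2-SVP in the gas phase, energies are told in electronic energy and a barrier is measured from the reactant at its lowest located minimum, save where something else is named. Counted this way, the calculation finds a barrier that comes to 26.0 kcal/mol in electronic energy above the reactant at its lowest located minimum at ωB97M-V/def2-TZVP//B3LYP-D3(BJ)/def2-SVP in the gas phase. The blind forecast of 26.0 kcal/mol for the barrier in electronic energy above the reactant at its lowest located minimum at ωB97M-V/def2-TZVP//B3LYP-D3(BJ)/def2-SVP in the gas phase is exactly the calculated value and counts as a hit. The same saddle point has a second starting point, and the climb can also be quoted as a barrier that comes to 23.3 kcal/mol in electronic energy above the minimum at the reactant end of the path at ωB97M-V/def2-TZVP//B3LYP-D3(BJ)/def2-SVP in the gas phase.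

The level of theory moves the number as well. With the saddle point and the minima on both sides kept as optimised at B3LYP-D3(BJ)/def2-SVP, the barrier in electronic energy above the reactant at its lowest located minimum in the gas phase comes to 20.0 kcal/mol at B3LYP-D3(BJ)/def2-SVP, 23.5 kcal/mol at B3LYP-D3(BJ)/def2-TZVP, 25.3 kcal/mol at M06-2X/def2-TZVP, 20.9 kcal/mol at PBE0-D3(BJ)/def2-TZVP and 26.0 kcal/mol at ωB97M-V/def2-TZVP. Measured against the level of the geometries, from B3LYP-D3(BJ)/def2-SVP to B3LYP-D3(BJ)/def2-TZVP//B3LYP-D3(BJ)/def2-SVP the barrier, counted from the reactant at its lowest located minimum, rises by 3.5 kcal/mol; both barriers are in electronic energy in the gas phase. From B3LYP-D3(BJ)/def2-SVP to M06-2X/def2-TZVP//B3LYP-D3(BJ)/def2-SVP the barrier, counted from the reactant at its lowest located minimum, rises by 5.3 kcal/mol; both barriers are in electronic energy in the gas phase. By the same comparison, from B3LYP-D3(BJ)/def2-SVP to PBE0-D3(BJ)/def2-TZVP//B3LYP-D3(BJ)/def2-SVP the barrier, counted from the reactant at its lowest located minimum, moves by 0.9 kcal/mol: the two values count as about the same; both barriers are in electronic energy in the gas phase.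

Continuum solvent models come last. The barrier, counted from the reactant at its lowest located minimum, moves by 1.0 kcal/mol on the way from the gas phase into a conductor-like polarizable continuum model of acetonitrile, at B3LYP-D3(BJ)/def2-SVP, in electronic energy: the two values count as about the same, and the barrier, counted from the reactant at its lowest located minimum, moves by 0.5 kcal/mol on the way from the gas phase into the SMD (solvation model based on density) continuum model of acetonitrile, at B3LYP-D3(BJ)/def2-SVP, in electronic energy: the two values count as about the same. The barrier, counted from the reactant at its lowest located minimum, moves by 0.5 kcal/mol on the way from the gas phase into a conductor-like polarizable continuum model of toluene, at B3LYP-D3(BJ)/def2-SVP, in electronic energy: the two values count as about the same, and the barrier, counted from the reactant at its lowest located minimum, moves by 0.3 kcal/mol on the way from the gas phase into the SMD (solvation model based on density) continuum model of toluene, at B3LYP-D3(BJ)/def2-SVP, in electronic energy: the two values count as about the same.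

The step ends with a reaction energy of -41.7 kcal/mol in electronic energy between the minima at the two ends of the path at ωB97M-V/def2-TZVP//B3LYP-D3(BJ)/def2-SVP in the gas phase. The geometry's own level gives a reaction energy of -40.9 kcal/mol in electronic energy between the minima at the two ends of the path at B3LYP-D3(BJ)/def2-SVP in the gas phase. The other count gives a reaction energy of -39.1 kcal/mol in electronic energy between the reactant and the product, each at its lowest located minimum at ωB97M-V/def2-TZVP//B3LYP-D3(BJ)/def2-SVP in the gas phase. The blind forecast of -37.0 kcal/mol for the reaction energy in electronic energy between the reactant and the product, each at its lowest located minimum at ωB97M-V/def2-TZVP//B3LYP-D3(BJ)/def2-SVP in the gas phase lies 2.1 kcal/mol over the calculated value.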